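Trust only what is drawn, to begin with. In `C[S:6]CC1CCC1.C#C[CH2:3][Br:4]>>C#C[CH2:3][S@@+:6](C)CC1CCC1.[Br-:4]`, S6 carries a methyl group and a cyclobutylmethyl group and has no bond to C3. C3 is a methylene carbon with Br4 on one side and the alkyne on the other. The ring stands on the methylene group attached to S6, and the alkyne ends in a hydrogen. On the right of the arrow S6 has three carbon neighbours and a positive charge, and Br4 stands alone as bromide. S6-C3 forms and C3-Br4 breaks; the structures show no other change. As drawn, from left to right, this step is a bimolecular alkylation of a sulfide by an alkyl halide to a sulfonium salt.

The forecaster reasoned that making S6-C3 and breaking C3-Br4 would share a single transition state with no intermediate between them. The forecaster expected C3-Br4 to lengthen ahead of the shortening of S6-C3. It reasoned that two neutral partners would have to pay for pulling bromide away before the new bond could take hold. That transition state should sit roughly midway along the path. The forecaster reasoned that the alkyne next to C3 and a good leaving group in a polar medium would ease the barrier.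

A sceptic wants numbers for all of this. What follows is electronic energy at B3LYP-D3(BJ)/ma-def2-SVP (with p functions on hydrogen) in a conductor-like polarizable continuum model of acetonitrile wherever nothing else is named, with each barrier counted from the complex of the two partners; the geometries were optimised in that medium too. By bond order is meant the Wiberg bond order in the IAO basis, by charge the IAO charge.

Partway up the climb, how far apart do S6 and C3 stand, and how long is C3-Br4? 24% into the stretch of the path in which the bonds change, the electronic energy at B3LYP-D3(BJ)/ma-def2-SVP (with p functions on hydrogen) in a conductor-like polarizable continuum model of acetonitrile stands at 7.4 kcal/mol above the complex of the two partners; S6-C3 is 2.81 Å long (bond order 0.14), C3-Br4 is 2.33 Å long (0.66).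

Where on this stretch does the transition state lie? The transition state lies at 45% of the stretch of the path in which the bonds change. The blind forecast that the transition state would be central holds: judged by how far the bond changes have come at the transition state, 45% on average (under 40% early, over 60% late), the transition state is central; the per cent of the stretch says where it lies on the way, which is another measure. As for the count of stages, the blind forecast that the path would run in one stage holds: the path runs in one stage. Concerning the sequence of these two bonds, the forecast that C3-Br4 would change before S6-C3 along the path has the numbers leaning in its favour: the bond orders put C3-Br4 ahead, though the lead is not large enough on every measure for a firm call.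

How high is the barrier that S6 and C3 must cross? The computed climb comes out as a barrier in electronic energy above the complex of the two partners at ωB97M-V/def2-TZVP//B3LYP-D3(BJ)/ma-def2-SVP (with p functions on hydrogen) in a conductor-like polarizable continuum model of acetonitrile that comes to 18.5 kcal/mol. Beside it stands a barrier in electronic energy above the complex of the two partners at B3LYP-D3(BJ)/ma-def2-SVP (with p functions on hydrogen) in a conductor-like polarizable continuum model of acetonitrile that comes to 10.0 kcal/mol. The blind forecast of 20.0 kcal/mol for the barrier in electronic energy above the complex of the two partners at B3LYP-D3(BJ)/ma-def2-SVP (with p functions on hydrogen) in a conductor-like polarizable continuum model of acetonitrile came out 10.0 kcal/mol too high.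

What remains of C3-Br4 past the barrier, and how close has S6 come to C3? 97% into the stretch of the path in which the bonds change, the electronic energy at B3LYP-D3(BJ)/ma-def2-SVP (with p functions on hydrogen) in a conductor-like polarizable continuum model of acetonitrile stands at 3.5 kcal/mol below the complex of the two partners; S6-C3 is 1.99 Å long (bond order 0.84), C3-Br4 is 3.07 Å long (0.04). The point at 97% of that stretch is not the path's end: its energy stands 7.2 kcal/mol above the minimum at the product end of the path. The calculation gives a reaction energy in electronic energy between the minima at the two ends of the path at B3LYP-D3(BJ)/ma-def2-SVP (with p functions on hydrogen) in a conductor-like polarizable continuum model of acetonitrile that comes to -10.7 kcal/mol.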